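The frontier orbital energies of the two reactants open this discussion: partner A is `OC[c:3]1nc[cH:9][n:7][n:1]1`, which bears N1, C3, N7 and C9, and partner B is `[CH:2]#[C:6]Cc1ccc(Cl)cc1`, which bears C2 and C6. The calculation places the HOMO of partner A at -6.9 eV at B3LYP-D3(BJ)/def2-SVP, with the LUMO of partner A at -2.5 eV at B3LYP-D3(BJ)/def2-SVP. For the second molecule it places the HOMO of partner B at -6.6 eV at B3LYP-D3(BJ)/def2-SVP, with the LUMO of partner B at -0.7 eV at B3LYP-D3(BJ)/def2-SVP. Which pairing of a filled orbital on one partner with an empty orbital on the other has the narrower separation? The gap from the HOMO of partner B to the LUMO of partner A at B3LYP-D3(BJ)/def2-SVP, 4.1 eV, is smaller than the gap from the HOMO of partner A to the LUMO of partner B at B3LYP-D3(BJ)/def2-SVP, 6.2 eV.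

The reaction as drawn is `OC[c:3]1nc[cH:9][n:7][n:1]1.Clc1ccc(C[C:6]#[CH:2])cc1>>OC[c:3]1nc[cH:9][c:6](Cc2ccc(Cl)cc2)[cH:2]1.[N:7]#[N:1]`. As drawn, from left to right, this step is a Diels-Alder reaction of a triazine or pyridazine with an alkyne in which dinitrogen leaves in the same kinetic step. From the saddle point the path followed at this level leads down to the aromatic ring and dinitrogen; at the bicyclic adduct's geometry, far below the saddle point, it crosses a nearly flat shelf, falling only a little, without stopping at a minimum: on this path cycloaddition and loss of dinitrogen are one step.

The drawn structures set out what has to change. Partner A is a six-membered ring with three nitrogen atoms, two of them adjacent. Partner B has a terminal carbon-carbon triple bond. The product ring is six-membered and holds one nitrogen atom. Two bonds form, C3-C2 and C9-C6, and two break, C3-N1 and N7-C9. N1 and N7 leave as dinitrogen. The hydroxymethyl group stands on C3, and C9 carries a hydrogen. On the alkyne, C2 carries a hydrogen, and C6 carries the methylene group that links it to the chlorinated benzene ring. The ring of partner A thus gives up two of its bonds and takes on two new ones from partner B.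

Do the forming bonds and the breaking bonds move in the same stretch of the path, and what does the saddle point look like? The optimised structure there has C3-C2 at 2.09 Å and C9-C6 at 2.21 Å and C3-N1 at 1.39 Å and N7-C9 at 1.38 Å at the transition state. The bond orders are of Wiberg's kind, in the IAO basis and the charges are IAO charges, at B3LYP-D3(BJ)/def2-SVP.

How far has each bond come on its way? C3-C2 has covered 27% of the way to its product bond order at the transition state, and C9-C6 has covered 23% of the way to its product bond order. Among the bonds that break, C3-N1 has covered 17% of the way to its product bond order, and N7-C9 has covered 15% of the way to its product bond order. Where between reactant and product does this point lie? This is an early transition state, and on average the four forming and breaking bonds stand at 21% of their change in bond order at the transition state.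

What sequence do the changes take? Along the path C3-C2 and C9-C6 change together. Along the path C3-N1 and N7-C9 change together. Along the path C3-C2 changes before C3-N1. As for the profile, the path runs in two stages through a single transition state, with no minimum between them.

How high is the climb to this saddle point? The setting, unless another is named: electronic energy, B3LYP-D3(BJ)/def2-TZVP//B3LYP-D3(BJ)/def2-SVP, the gas phase, with a barrier measured from the complex of the two partners. The calculation gives a 28.8 kcal/mol barrier in electronic energy above the complex of the two partners at B3LYP-D3(BJ)/def2-TZVP//B3LYP-D3(BJ)/def2-SVP in the gas phase.

What does it cost to bend each partner into shape? The electronic distortion energy of partner B at B3LYP-D3(BJ)/def2-SVP in the gas phase, 12.8 kcal/mol, is smaller than that of partner A, 23.5 kcal/mol. The 23.5 kcal/mol of electronic energy to distort partner A, the 12.8 kcal/mol of electronic energy to distort partner B and the electronic interaction energy of -21.0 kcal/mol between them add up to the barrier of 15.3 kcal/mol in electronic energy above the separated molecules at B3LYP-D3(BJ)/def2-SVP in the gas phase.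

Where does the step end? The path closes with a reaction energy of -89.9 kcal/mol in electronic energy between the minima at the two ends of the path at B3LYP-D3(BJ)/def2-TZVP//B3LYP-D3(BJ)/def2-SVP in the gas phase.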